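Notes to self on the methyl shift in `[CH3:3][O:6][N:8](C)[N:7]=O`. One bond forms, C3-N7, and one bond breaks, C3-O6. With labels the whole step is `C[N:8]([N:7]=O)[O:6][CH3:3]>>C[N:8]([N+:7](=O)[CH3:3])[O-:6]`.

Reading the drawn structures: C3 is the methyl carbon of the methoxy group, attached to O6. O6 sits on N8, and N8 also carries its own methyl group and the nitroso nitrogen N7. So the chain from the leaving site to the arriving site is O6, N8, N7, and the methyl group moves from one end of that chain to the other. In the product `C[N:8]([N+:7](=O)[CH3:3])[O-:6]` the oxygen O6 is left with a formal negative charge, and N7 has a formal positive charge, bonded to N8, to its oxygen and to C3. No atom enters or leaves the molecule; reactant and product are isomers.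

Things I want to pin down. How high is the saddle point for this methyl transfer? How do the two end minima compare in energy? And how does each number depend on the level it is evaluated at? Geometries come from one level only, B3LYP-D3(BJ)/def2-SVP: the saddle point and the minima on both sides were optimised there, and every other level is a single point on those structures.

Convention for everything below: barriers are counted from the minimum at the reactant end of the path; unless something else is named they are given in electronic energy, in the gas phase, at B3LYP-D3(BJ)/def2-SVP.

At the geometry's own level the calculation finds a 49.3 kcal/mol barrier in electronic energy above the minimum at the reactant end of the path at B3LYP-D3(BJ)/def2-SVP in the gas phase. Between the end minima there is a -2.8 kcal/mol reaction energy in electronic energy between the minima at the two ends of the path at B3LYP-D3(BJ)/def2-SVP in the gas phase.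

Next, the same name without the dispersion term, same basis set. Here the single points give a 49.8 kcal/mol barrier in electronic energy above the minimum at the reactant end of the path at B3LYP/def2-SVP//B3LYP-D3(BJ)/def2-SVP in the gas phase. As for the shift, set against B3LYP-D3(BJ)/def2-SVP, B3LYP/def2-SVP//B3LYP-D3(BJ)/def2-SVP moves the barrier, counted from the minimum at the reactant end of the path, by 0.5 kcal/mol, which counts as about the same, both in electronic energy in the gas phase. The reaction energy comes out as a -2.3 kcal/mol reaction energy in electronic energy between the minima at the two ends of the path at B3LYP/def2-SVP//B3LYP-D3(BJ)/def2-SVP in the gas phase.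

Now the two levels with the other basis set, one at a time. For the first of them I get a 59.0 kcal/mol barrier in electronic energy above the minimum at the reactant end of the path at M06-2X/def2-TZVP//B3LYP-D3(BJ)/def2-SVP in the gas phase. Set against B3LYP-D3(BJ)/def2-SVP, M06-2X/def2-TZVP//B3LYP-D3(BJ)/def2-SVP raises the barrier, counted from the minimum at the reactant end of the path, by 9.7 kcal/mol, both in electronic energy in the gas phase. The two ends of the path are separated by a 1.4 kcal/mol reaction energy in electronic energy between the minima at the two ends of the path at M06-2X/def2-TZVP//B3LYP-D3(BJ)/def2-SVP in the gas phase.

The remaining level yields a 55.3 kcal/mol barrier in electronic energy above the minimum at the reactant end of the path at ωB97M-V/def2-TZVP//B3LYP-D3(BJ)/def2-SVP in the gas phase. Set against B3LYP-D3(BJ)/def2-SVP, ωB97M-V/def2-TZVP//B3LYP-D3(BJ)/def2-SVP raises the barrier, counted from the minimum at the reactant end of the path, by 6.0 kcal/mol, both in electronic energy in the gas phase. What about the sign of the reaction energy here? For the end minima the single points produce a 0.8 kcal/mol reaction energy in electronic energy between the minima at the two ends of the path at ωB97M-V/def2-TZVP//B3LYP-D3(BJ)/def2-SVP in the gas phase.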